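`C[C:6](Cl)=[C:3]=O.CC(Cl)=[C:9]=[O:5]`

Student: When someone quotes the barrier for two of these ketene molecules joining into a lactone, which number do they mean?

Tutor: Look at the structures before any number. Both reactants are the same molecule, `CC(Cl)=C=O`. In one of them C6 bears a methyl group and a chlorine and is joined to C3, which carries an oxygen. In the other, C9 is double-bonded to O5 and to a carbon with its own methyl group and chlorine. C6-C9 forms and C3-O5 forms, so a four-membered ring closes in `C/C(Cl)=[C:9]1\[O:5][C:3](=O)[C@:6]1(C)Cl`; C6-C3 drops to a single bond, and C9-O5 drops to a single bond.

A forecaster who saw only the structures reasoned that chlorine would help the attacked carbon but would make C6 a poorer attacker. It reasoned that building a quaternary carbon beside C9 would cost energy, and that the two pi systems would have to twist with charge separation. The barrier was therefore expected to be pushed upward. For the reaction energy, the forecaster argued that two weak pi bonds would be traded for two sigma bonds, and that the small ring would take back part of that gain.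

Now the convention: energies are given in electronic energy at ωB97M-V/def2-TZVP//B3LYP-D3(BJ)/def2-SVP in the gas phase, unless something else is named, and a barrier is counted from the separated molecules. For this saddle point the calculation finds a 16.6 kcal/mol barrier in electronic energy above the separated molecules at ωB97M-V/def2-TZVP//B3LYP-D3(BJ)/def2-SVP in the gas phase. On the height of that climb, the blind forecast of 32.0 kcal/mol for the barrier in electronic energy above the separated molecules at ωB97M-V/def2-TZVP//B3LYP-D3(BJ)/def2-SVP in the gas phase came out 15.4 kcal/mol too high. The two sides are separated by a -42.7 kcal/mol reaction energy in electronic energy between the separate, relaxed molecules of the two sides at ωB97M-V/def2-TZVP//B3LYP-D3(BJ)/def2-SVP in the gas phase. The blind forecast of -18.0 kcal/mol for the reaction energy in electronic energy between the separate, relaxed molecules of the two sides at ωB97M-V/def2-TZVP//B3LYP-D3(BJ)/def2-SVP in the gas phase came out 24.7 kcal/mol too high.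

Next, the kind of energy. Zero-point energy is the vibrational energy that a molecule keeps even in its lowest vibrational state. With it included one has a 17.1 kcal/mol barrier in electronic energy with zero-point energy above the separated molecules at ωB97M-V/def2-TZVP//B3LYP-D3(BJ)/def2-SVP in the gas phase. The enthalpy version is a 16.6 kcal/mol barrier in enthalpy above the separated molecules at ωB97M-V/def2-TZVP//B3LYP-D3(BJ)/def2-SVP in the gas phase. Then comes a 30.0 kcal/mol barrier in free energy (harmonic, 1 atm) above the separated molecules at ωB97M-V/def2-TZVP//B3LYP-D3(BJ)/def2-SVP in the gas phase. Treating the low modes differently gives a 30.8 kcal/mol barrier in free energy (low modes after Grimme, 1 atm) above the separated molecules at ωB97M-V/def2-TZVP//B3LYP-D3(BJ)/def2-SVP in the gas phase, and the other standard state gives a 28.9 kcal/mol barrier in free energy (low modes after Grimme, 1 M) above the separated molecules at ωB97M-V/def2-TZVP//B3LYP-D3(BJ)/def2-SVP in the gas phase.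

Then the level of theory: with the saddle point and the minima on both sides kept as optimised at B3LYP-D3(BJ)/def2-SVP, the barrier in electronic energy above the separated molecules in the gas phase comes to 14.0 kcal/mol at B3LYP-D3(BJ)/def2-SVP, 15.4 kcal/mol at M06-2X/6-31G(d), 12.2 kcal/mol at PBE0-D3(BJ)/def2-SVP and 16.6 kcal/mol at ωB97M-V/def2-TZVP. Against the geometry's own level, going from B3LYP-D3(BJ)/def2-SVP to M06-2X/6-31G(d)//B3LYP-D3(BJ)/def2-SVP, in electronic energy in the gas phase, raises the barrier, counted from the separated molecules, by 1.4 kcal/mol. Likewise, going from B3LYP-D3(BJ)/def2-SVP to PBE0-D3(BJ)/def2-SVP//B3LYP-D3(BJ)/def2-SVP, in electronic energy in the gas phase, lowers the barrier, counted from the separated molecules, by 1.8 kcal/mol.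

Finally the medium. Going from the gas phase to the SMD (solvation model based on density) continuum model of acetonitrile at B3LYP-D3(BJ)/def2-SVP, in electronic energy, lowers the barrier, counted from the separated molecules, by 1.1 kcal/mol. Going from the gas phase to the SMD (solvation model based on density) continuum model of toluene at B3LYP-D3(BJ)/def2-SVP, in electronic energy, moves the barrier, counted from the separated molecules, by 0.1 kcal/mol, which counts as about the same.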